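Four bonds have to change in `C[C@@H:1](N)[CH2:3][C@@:4](C)(N)[OH:2]>>C[C@@H:1](N)[C@@:4](C)(N)[CH2:3][OH:2]`: C4-C1 and C3-O2 form, C1-C3 and C4-O2 break. The class of this step gathers steps that start from one molecule, drawn from two public data sets and recomputed at one level, in each of which, as here, a carbon-carbon bond forms, a carbon-oxygen bond forms, a carbon-carbon bond breaks and a carbon-oxygen bond breaks. Of a structure only the changing bonds, and which of them have an atom in common, decide on membership; 10 non-hydrogen atoms is the largest member's size.

The reactant `C[C@@H:1](N)[CH2:3][C@@:4](C)(N)[OH:2]` is an open chain of five carbon atoms with a methyl group at each end. C1 stands beside one of these methyl groups and bears a hydrogen and an amino group. C3 is the methylene carbon between C1 and C4, which are linked through it alone. C4 stands beside the other methyl group and bears a second amino group and the hydroxyl group, whose oxygen is O2. C3 and O2 are separated by C4 in this drawing, one bond on either side of it. Each of the four changing bonds shares an atom with two of the others, and the atoms involved are C1, C3, C4 and O2. At the saddle point these reacting atoms form a ring of four atoms. In the product `C[C@@H:1](N)[C@@:4](C)(N)[CH2:3][OH:2]` the new bond C4-C1 joins the two carbons that bear amino groups, and the chain now branches at C4. The new bond C3-O2 gives a hydroxymethyl end: C3 now bears O2, two hydrogens and C4. C4 now bears its methyl group, its amino group, C1 and C3, and C1 bears its methyl group, its amino group, a hydrogen and C4.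

In this class one molecule passes through the saddle point; its barriers here are measured from the minimum at the reactant end of the path, at B3LYP-D3(BJ)/def2-SVP, on that level's own geometries and harmonic frequencies, the gas ideal at 1 atm, 298.15 K. A Gibbs free energy of activation adds to the electronic barrier the changes in zero-point energy, thermal enthalpy and, times minus the temperature, entropy. In electronic energy the barrier is 95.8 kcal/mol, in free energy 90.5 kcal/mol: this step's correction comes to -5.3 kcal/mol. A lone molecule gives up neither its translation nor much of its rotation on the way up, so the entropy term stays small: -1.5 kcal/mol. Over 92 counted steps of the class: a median correction of -4.9 kcal/mol, -6.5 kcal/mol to -2.4 kcal/mol for four in five; this step's correction lies inside that range. Taking 4.9 kcal/mol off the electronic barrier of each of these steps gave the one in free energy to within 2.5 kcal/mol in at least four cases in five: the margin to keep. Applied here the rule yields 90.9 kcal/mol, the calculation 90.5 kcal/mol; that leaves 0.4 kcal/mol, which is inside the margin.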